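`Fc1cccc([C:6]([CH:4]=[C:1]=[O:10])=[O:7])c1.C[C:2]#[CH:8]`

Read as drawn, the reacting atoms of the left-hand molecule lie in one chain: the ketone carbon C6 with its oxygen O7, bonded to C4, and C4 doubly bonded to the ketene carbon C1, which ends in O10: `Fc1cccc([C:6]([CH:4]=[C:1]=[O:10])=[O:7])c1.C[C:2]#[CH:8]>>C[c:2]1[o:7][c:6](-c2cccc(F)c2)[cH:4][c:1](=[O:10])[cH:8]1`.

As drawn, from left to right, this step is a [4+2] cycloaddition of an alpha-oxoketene with an alkyne to a 4H-pyran-4-one.

In the ketene molecule, C6 bears a benzene ring with a fluorine meta to the point of attachment. C4 stands between C6 and C1 and bears one hydrogen. C1 is double-bonded to C4 on one side and to O10 on the other, and it carries no hydrogen. The other molecule is propyne: C2 and C8 are its two alkyne carbons, joined by a triple bond. C2 bears the methyl group and C8 bears a hydrogen. The chain O7, C6, C4, C1 supplies four atoms and the alkyne supplies two. Two bonds form between the molecules. O7-C2 is a new bond, from the ketone oxygen to the methyl-bearing alkyne carbon. C1-C8 is a new bond, from the ketene carbon to the hydrogen-bearing alkyne carbon. Within the chain, O7-C6 drops to a single bond, C6-C4 rises to a double bond and C4-C1 drops to a single bond. C2-C8 is a triple bond as drawn on the left and a double bond as drawn on the right. The product has a new six-membered ring of C2, O7, C6, C4, C1 and C8, with O7 as its one ring oxygen. In that ring C2 bears the methyl group, C6 bears the fluorophenyl ring, and C1 bears O10 as a carbonyl oxygen outside the ring.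

In this class two molecules meet at the saddle point; level, geometries and harmonic frequencies: B3LYP-D3(BJ)/def2-SVP, gas phase; both barriers count from the separated molecules. Vibrations keep half a quantum each even at absolute zero: the zero-point energy; its change on the way to the saddle point goes into the barrier. 11.9 kcal/mol in electronic energy, 12.8 kcal/mol with zero-point energy: a correction of +0.9 kcal/mol. 239 reactions of the class are counted: their median correction is +1.0 kcal/mol, and four of five run from +0.7 kcal/mol to +1.3 kcal/mol. Adding 1.0 kcal/mol to the electronic barrier of each of these reactions gave the one with zero-point energy to within 0.3 kcal/mol in at least four cases in five: the margin to keep. This reaction's own sum, 12.9 kcal/mol, misses the computed 12.8 kcal/mol by 0.1 kcal/mol: inside the margin. B3LYP-D3(BJ)/def2-SVP puts this step's electronic barrier too low: on the same geometries ωB97M-V/def2-TZVP gives 19.4 kcal/mol.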